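`C[BH-:4](C)[N+:8](C(F)(F)F)=[CH2:1]>>C[B:4](C)[N:8](C(F)(F)F)[CH3:1]`

`C[BH-:4](C)[N+:8](c1cccc(Cl)c1)=[CH2:1]>>C[B:4](C)[N:8](c1cccc(Cl)c1)[CH3:1]`

The pair shown is made of two reactions of a single class: from left to right as drawn, a hydride shift from boron to carbon in the Lewis adduct of a borane and an imine each time.

The core is the same in both members: a boron, B4, with two methyl groups, joined to N8, and a carbon, C1, joined to N8 as well. Each side of each reaction holds one molecule, built from the same atoms. On the left-hand side, B4 carries H4 and a formal negative charge, N8 carries a formal positive charge, and C1 is a methylene end joined to N8 by a double bond. On the right-hand side, both formal charges are gone, and B4 is a neutral boron with three bonds: two to its methyl groups and one to N8. C1 carries the former H4 as its third hydrogen. The H4-C1 bond is new, the B4-H4 bond is lost, and C1-N8 drops to a single bond. The one change between the members is the third substituent on N8. In the trifluoromethyl member it is a trifluoromethyl group, joined through its carbon. In the 3-chlorophenyl member it is a 3-chlorophenyl ring, joined through a ring carbon, with the chlorine further off. On both sides of each reaction, this group stands directly on N8, an atom whose bonds change.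

The level B3LYP-D3(BJ)/def2-SVP and the gas phase are common to the four reaction energies; the structures of reactants and products were optimised once, at B3LYP-D3(BJ)/def2-SVP, and their harmonic frequencies come from that level too; lower means further towards the negative; at 1.0 kcal/mol or less apart, two reaction energies are too close to call; one definition serves both members: right-hand side less left-hand side, taken between the reactant and the product, each at its lowest located minimum; free energy is meant at 298.15 K, with each molecule as an ideal gas at 1 atm.

Taken in electronic energy, the reaction energy is -47.6 kcal/mol in the trifluoromethyl member's case and -37.9 kcal/mol in the 3-chlorophenyl member's, so that the trifluoromethyl member lies 9.7 kcal/mol lower.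

In free energy the reaction energy of the trifluoromethyl member is -46.6 kcal/mol and that of the 3-chlorophenyl member -38.3 kcal/mol; the difference comes to 8.3 kcal/mol, and the lower value belongs to the trifluoromethyl member.

The 3-chlorophenyl member's reaction energy less the trifluoromethyl member's equals the energy of an exchange on paper, in which the 3-chlorophenyl member's reaction runs forwards and the trifluoromethyl member's backwards.

From electronic energy to free energy, +1.0 kcal/mol is the shift of the trifluoromethyl member's reaction energy and -0.4 kcal/mol that of the 3-chlorophenyl member's: the difference goes from +9.7 kcal/mol to +8.3 kcal/mol, a change of 1.4 kcal/mol.

For this class the count runs over 115 pairs, which draw on 80 reactions: a pair's difference changes by a median of 0.6 kcal/mol, against 2.0 kcal/mol for a reaction energy alone, both as sizes; in eight pairs out of ten the change is 1.2 kcal/mol or less; a lower member is named in electronic energy in 79 pairs; in free energy that member stays lower in 63, gives way in none, and the call is too close in 16; that count includes this pair.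

For a pair of the class that was not counted, the difference in electronic energy serves as the estimate in free energy, to within 1.2 kcal/mol eight times out of ten; of the 79 ranked pairs the ranking survives in 63; one reaction energy alone shifts by 2.0 kcal/mol in the median, at least double the 0.6 kcal/mol of a difference; the counts compare one setting with the other and give no verdict on the harmonic treatment.

This pair's own difference changes by 1.4 kcal/mol between the two settings, outside the rule's 1.2 kcal/mol; the trifluoromethyl member stays the lower member, in electronic energy and in free energy.

How often such an estimate holds was counted on some computed cases of the class; for further cases it may hold less often.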